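On the reactant side stand a butadiene with a trifluoromethyl group at one end and an aldehyde carrying a cyclopropyl ring: `FC(F)(F)/[CH:8]=[CH:3]/[CH:1]=[CH2:5].C1CC1[CH:2]=[O:7]>>FC(F)(F)[C@H:8]1[CH:3]=[CH:1][CH2:5][C@H:2](C2CC2)[O:7]1`. The product is a six-membered ring holding one oxygen atom. Two bonds form, C5-C2 and C8-O7. Where the path begins, the two partners lie side by side in one complex.

The Wiberg bond orders (IAO basis, at B3LYP-D3(BJ)/def2-SVP) of the bonds that change, each at the reactant end of the path, at the transition state and at the product end: C5-C2 0.00, 0.45, 0.99; C8-O7 0.00, 0.39, 0.98; C1-C3 1.10, 1.43, 1.91; C5-C1 1.90, 1.43, 1.03; C3-C8 1.83, 1.42, 1.00; C2-O7 1.87, 1.41, 0.92.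

C5 is the free methylene end of the diene and C2 is the aldehyde carbon next to the cyclopropyl ring. C5-C2 makes up 64% of the stretching of the two forming bonds in the transition state's imaginary mode (552i cm-1): the largest share.

The IAO charges on the labelled atoms, at B3LYP-D3(BJ)/def2-SVP, in e, again at the reactant end of the path, the transition state and the product end: C5 -0.27, -0.29, -0.26; C1 -0.13, -0.08, -0.12; C3 -0.10, -0.17, -0.18; C8 -0.21, -0.04, 0.05; C2 0.27, 0.16, 0.10; O7 -0.40, -0.42, -0.40.

At the carbonyl carbon, which is bonded to O7 and to the cyclopropyl ring, the largest shift toward negative charge among the labelled atoms on the way to the transition state is C2's: 0.11 e. C8 is the diene carbon that bears the trifluoromethyl group and meets the aldehyde oxygen, and the calculation finds that the largest shift toward positive charge among the labelled atoms on the way to the transition state is C8's: 0.17 e. By the transition state the larger part of the shift in charge on the labelled atoms has taken place. Added up over the changing bonds that end at one atom, the Wiberg orders at the reactant end of the path, at the transition state and at the product end come to: C2 (C5-C2 and C2-O7): 1.87, 1.86, 1.91, the same within 0.10 at all three; C8 (C8-O7 and C3-C8): 1.83, 1.81, 1.98, at the transition state neither lowest nor highest by as much as 0.10.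

For this exo approach through a ring of six reacting atoms, closing the oxygen-containing ring costs a 31.5 kcal/mol barrier in electronic energy above the separated molecules at ωB97M-V/def2-TZVP//B3LYP-D3(BJ)/def2-SVP in the gas phase.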